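The reactant side as drawn is a single chain whose central saturated carbon carries four groups: an isopropenyl group, an amino group, a hydrazinyl group, and a formally anionic carbon joined by a double bond to a cationic nitrogen with two hydrogens. The labelled reaction is `C=C(C)[C:3](N)([C-:8]=[NH2+:2])[NH:7]N>>C=C(C)/[C:3](N)=[C:8](/[NH:7]N)[NH2:2]`. The hydrazinyl nitrogen passes from one carbon to its neighbour: N7-C8 forms and N7-C3 breaks.

Bond by bond, the Wiberg order (IAO basis, at B3LYP-D3(BJ)/def2-SVP) at the reactant end of the path, then at the transition state, then at the product end: N7-C8 0.09, 0.80, 1.00; N7-C3 0.93, 0.44, 0.03; C8-N2 1.67, 1.11, 1.05; C3-C8 0.98, 1.02, 1.65.

N7 is the inner nitrogen of the hydrazinyl group, the one attached to the carbon chain. In the computed bond orders, among the bonds that form or break the one furthest along at the transition state is N7-C8, which forms, at 78% of its change in bond order; the one least far along is N7-C3, which breaks, at 54%. Over the bonds that form or break (N7-C8 and N7-C3), and not over those that only change their order, the synchronicity at the transition state comes to 0.82; at 1 all of them would have gone through the same share of their change in bond order. N7-C3 makes up 90% of the stretching of the two forming and breaking bonds in the transition state's imaginary mode (299i cm-1): the largest share.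

The IAO charges on the labelled atoms, at B3LYP-D3(BJ)/def2-SVP, in e, again at the reactant end of the path, the transition state and the product end: N2 -0.32, -0.53, -0.54; C8 -0.20, -0.27, 0.08; N7 -0.31, -0.22, -0.31; C3 0.21, 0.25, 0.09.

N2 is the nitrogen drawn with the positive formal charge in the reactant and as a plain amino group in the product. It is attached to C8 and sits next to the N7-C8 bond. According to the calculation, the largest shift toward negative charge among the labelled atoms on the way to the transition state is N2's: 0.21 e. Summed without regard to sign, the charge on the labelled atoms is larger at the transition state than at either end of the path.

For the passage of the hydrazinyl group from C3 to C8 the calculation gives a barrier of 30.2 kcal/mol in electronic energy above the minimum at the reactant end of the path at ωB97M-V/def2-TZVP//B3LYP-D3(BJ)/def2-SVP in the gas phase.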